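What sits on the reacting atoms? In `C[C:1](O)=[O:7]` the carbon C1 carries a methyl group, a hydroxyl group and a double bond to the oxygen O7. In `[H]/N=[CH:5]\[N:6]=C` the carbon C5 bears one hydrogen, is doubly bonded to a nitrogen that carries a hydrogen, and is singly bonded to N6. N6 is in turn doubly bonded to a terminal methylene carbon.

Which bonds have to change? The product is one molecule, `[H]/N=[CH:5]\[O:7][C:1](C)(O)[N:6]=C`. Set beside the reactants, C1-N6 forms, O7-C5 forms and C5-N6 breaks. C1-O7 drops to a single bond. The four atoms C1, N6, C5 and O7 make up a ring of four at the saddle point.

What would one expect from the drawings alone? The forecaster reasoned that a four-centre exchange of this kind should be costly. It reasoned that the amidine unit would give up its delocalisation when the bond from C5 to N6 stretches, and that the carbonyl carbon would pay as it pyramidalises. The forecaster judged N6 to be a weak nucleophile and expected no special help from the methyl and hydroxyl groups. The forecaster pictured the attack of N6 on C1 as the more advanced event, and it thought that the breaking bond would be only partly stretched at that point.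

Bond orders (Wiberg, IAO basis) and IAO charges are ours, at B3LYP-D3(BJ)/def2-SVP on the geometries of the RGD1 data set. The saddle point and the energies are that set's own: electronic energies at B3LYP-D3/TZVP in the gas phase, each side as the set optimised it, each molecule on its own. The set assigned the saddle point to this reaction with a trained classifier, and it reports no path followed from it at a DFT level.

How long are the changing bonds at the saddle point? The calculation gives lengths of 1.52 Å for C1-N6 and 1.87 Å for O7-C5 and 1.76 Å for C5-N6 at the transition state. On the forming bond to nitrogen: the forecast of 1.75 Å for C1-N6 is 0.23 Å longer than the calculated value. On the breaking bond: the forecast of 1.85 Å for C5-N6 is 0.09 Å longer than the calculated value and counts as a hit.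

How far has each bond come? In terms of bond order, C1-N6 stands at 83% of its change in bond order, and C5-N6 stands at 51% of its change in bond order. On these two bonds: the blind forecast that C1-N6 would be further along than C5-N6 at the transition state holds: at the transition state, C5-N6 is less advanced than C1-N6. For the new bond to oxygen, O7-C5 stands at 40% of its change in bond order at the transition state. Of the two forming bonds, at the transition state, C1-N6 is further along than O7-C5.

Which side does the saddle point look like? Over the whole set, the three forming and breaking bonds have made 58% of their change in bond order on average at the transition state, and this is a central transition state.

How high is the barrier? The calculation gives a barrier above the separate reactants that comes to 50.4 kcal/mol. On this height: the blind forecast of 42.0 kcal/mol for the barrier lies 8.4 kcal/mol under the calculated value.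

How do the two sides compare? The calculation gives a reaction energy that comes to -3.9 kcal/mol. The way back has a 54.3 kcal/mol reverse barrier above the product.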